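`CC/[N:8]=[N+:5](\C)[N-:9]C(C)=O.C[CH:4]=[CH2:2]`

The bonds to make are N8-C2 and N9-C4, in this reaction: `CC/[N:8]=[N+:5](\C)[N-:9]C(C)=O.C[CH:4]=[CH2:2]>>CC[N:8]1[N:5](C)[N:9](C(C)=O)[C@@H:4](C)[CH2:2]1`. As drawn, from left to right, this step is a 1,3-dipolar cycloaddition of an azimine to an alkene. On the left stand two molecules. The azimine is a chain of three nitrogens: N8 carries an ethyl group and is double-bonded to N5, N5 carries a methyl group and the formal positive charge, and N9 carries an acetyl group and the formal negative charge. Its partner is propene: C2 is the methylene end, double-bonded to C4, and C4 carries a methyl group and one hydrogen. On the right stands one neutral molecule, a five-membered ring of N8, N5, N9, C4 and C2 with no formal charges. The new bond N8-C2 joins the ethyl-bearing nitrogen to the methylene end, and the new bond N9-C4 joins the acetyl-bearing nitrogen to the methyl-bearing carbon. No link between two atoms is cut. N8-N5 drops to a single bond, and C2-C4 drops to a single bond as well. C4 is a stereocentre in the product, drawn as a single configuration. A reaction energy is the difference between the separate, relaxed molecules of the two sides; both levels are run on one set of geometries, from B3LYP-D3(BJ)/def2-SVP; the comparison is of electronic energies in the gas phase. From B3LYP-D3(BJ)/def2-SVP to ωB97M-V/def2-TZVP this step's reaction energy goes from -49.8 kcal/mol to -51.7 kcal/mol: the reaction energy shifts by -1.9 kcal/mol. In this class, with 232 steps counted, the same change of level shifts the reaction energy by -1.5 kcal/mol in the median, by -2.9 kcal/mol to -0.2 kcal/mol in eight of ten; this step is among those counted and lies inside that span. For a further step of this class, the class's rule gives its reaction energy at ωB97M-V/def2-TZVP as the one at B3LYP-D3(BJ)/def2-SVP less 1.5 kcal/mol, give or take 1.4 kcal/mol, that span's farthest reach from its median; what the margin covers is the shift's spread among the counted steps, not the error of either level. This step by the rule: -49.8 kcal/mol less 1.5 kcal/mol comes to -51.3 kcal/mol; at ωB97M-V/def2-TZVP the calculation gives -51.7 kcal/mol; the difference, 0.4 kcal/mol, is inside the margin.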